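What happens, bond by bond, in the step `CC(=O)[C:3]#[N+:8][N-:4]C.CS(=O)(=O)[C:5](C)=[CH2:2]>>CC(=O)[C:3]1=[N:8][N:4](C)[CH2:2][C@@:5]1(C)S(C)(=O)=O`, and how high is its barrier?

Partner A is `C[N-:4][N+:8]#[C:3]C(C)=O`, which bears C3, N4 and N8, and partner B is `[CH2:2]=[C:5](C)S(C)(=O)=O`, which bears C2 and C5. C3 carries an acetyl group and is joined to N8, and N8 is joined to N4, which carries a methyl group. C5 carries a methyl group and a methylsulfonyl group, and its neighbour C2 is a bare methylene end. As drawn, from left to right, this step is a 1,3-dipolar cycloaddition of a nitrile imine to an alkene. Two bonds form, C3-C5 and N4-C2, and they close a ring of five atoms in the product. No bond breaks as drawn. C5-C2 drops to a single bond, and C3-N8 is drawn triple on the left and double on the right.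

From these groups the forecaster reasoned that the acetyl and sulfonyl groups would both withdraw electrons. It argued that the two partners would therefore be poorly matched, which should push the barrier up. The forecaster thought the dipole reactive enough that the step should still be accessible. For the geometry, the forecaster reasoned that C3 would have to approach the heavily substituted C5, so that C3-C5 should stay long and trail. The forecaster argued that N4 with its small methyl group could come close to the bare C2, so that N4-C2 should be the shorter bond and further along.

Next comes the transition state, where the reacting atoms form a ring of five atoms. The optimised structure has C3-C5 at 2.32 Å and N4-C2 at 2.27 Å at the transition state, with a single imaginary frequency of 351i cm-1. On the carbon side, the blind forecast of 2.45 Å for C3-C5 at the transition state turned out 0.13 Å too long, which counts as a hit. The forecast of 2.15 Å for N4-C2 turned out 0.12 Å too short, which counts as a hit.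

How far has each bond come? By bond order is meant the Wiberg bond order in the IAO basis, by charge the IAO charge, at B3LYP-D3(BJ)/def2-SVP. C3-C5 stands at 24% of its change in bond order at the transition state, and N4-C2 stands at 29% of its change in bond order. On average the two forming bonds stand at 27% of their change in bond order, and the saddle point is early. The blind forecast that N4-C2 would be further along than C3-C5 at the transition state does not hold: N4-C2 and C3-C5 are about equally far along at the transition state. Within the partners the calculation has a bond order of 2.07 for C3-N8 at the transition state, a bond order of 1.62 for C5-C2 and a bond order of 1.46 for N4-N8. Along the path N4-C2 and C3-C5 change together, and the path has a single stage.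

Now the energies: unless the sentence names something else, read every energy as electronic energy at M06-2X/def2-TZVP on geometries from B3LYP-D3(BJ)/def2-SVP in the gas phase and every barrier as measured from the separated molecules. Which partner gives electrons? The gap from the HOMO of partner A to the LUMO of partner B at B3LYP-D3(BJ)/def2-SVP, 5.5 eV, is smaller than the gap from the HOMO of partner B to the LUMO of partner A at B3LYP-D3(BJ)/def2-SVP, 6.2 eV. Partner A has given up 0.10 e of charge at the transition state, and partner B has taken up 0.10 e of charge at the transition state.

What does it cost, in electronic energy, to bend each partner into shape? The electronic distortion energy of partner A at B3LYP-D3(BJ)/def2-SVP in the gas phase, 12.7 kcal/mol, is larger than that of partner B, 6.4 kcal/mol. Set against this cost is an electronic interaction energy of -26.4 kcal/mol between the two distorted partners at the transition state at B3LYP-D3(BJ)/def2-SVP in the gas phase.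

How high is the barrier? The calculation gives a 1.4 kcal/mol barrier above the separated molecules, in electronic energy at M06-2X/def2-TZVP//B3LYP-D3(BJ)/def2-SVP in the gas phase. Beside it stands an 11.1 kcal/mol barrier above the complex of the two partners, in electronic energy at M06-2X/def2-TZVP//B3LYP-D3(BJ)/def2-SVP in the gas phase. The blind forecast of 14.0 kcal/mol for the barrier in electronic energy above the separated molecules at M06-2X/def2-TZVP//B3LYP-D3(BJ)/def2-SVP in the gas phase turned out 12.6 kcal/mol too high.

Where does the step end? The ring closes with a reaction energy of -69.9 kcal/mol between the separate, relaxed molecules of the two sides, in electronic energy at M06-2X/def2-TZVP//B3LYP-D3(BJ)/def2-SVP in the gas phase.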